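Take `N#C[C:1]1(C#N)[CH2:2][N:8]1c1ccc(-c2ccccc2F)cc1>>N#C[C-:1](C#N)[N+:8](c1ccc(-c2ccccc2F)cc1)=[CH2:2]`: no pair of separate atoms has to be joined here, and C1-C2 breaks, which opens the ring. N8-C2 rises to a double bond in the same step, and the product is an open chain in which N8 bears a formal positive charge and C1 a formal negative charge. Reactant and product hold the same atoms, so this is an isomerisation with nothing added and nothing lost. Reading the starting material from the ring outward, what goes in is a small saturated ring, three-membered, made of two carbons and one nitrogen, with no charge drawn on any atom. C1 has no hydrogen on it and carries two cyano groups, each joined through its carbon. C2 is a bare methylene with two hydrogens and no other group. N8 carries an aryl group through a direct bond to a benzene ring. That ring has a second benzene ring at its para position, and the second ring has a fluorine on the carbon next to the link between the two rings. This reaction's class has a card (a summary in numbers, counted over reactions of one class), which rests on 49 reactions of our own computing; each is, as drawn, a ring opening of an aziridine to an azomethine ylide; without exception they start from an aziridine-2,2-dicarbonitrile with an aryl or hetaryl group on nitrogen. Energies are electronic energies at ωB97M-V/def2-TZVP//B3LYP-D3(BJ)/def2-SVP in the gas phase; a barrier counts from the minimum at the reactant end of the path. 32.6 kcal/mol is the card's median barrier, and 32.1 kcal/mol to 33.5 kcal/mol holds eight of ten of its barriers. With each member left out in turn, the median of the others misses its barrier by 0.6 kcal/mol on the mean and comes within two kcal/mol for 98% of them. For this reaction the estimate, the median of the other members, is 32.6 kcal/mol. This reaction's barrier from the calculation itself is 32.4 kcal/mol. This barrier lies inside the span in which eight of ten of the card's barriers lie. The estimate is 0.2 kcal/mol too high; this miss is smaller than the card's mean error, 0.6 kcal/mol. At the saddle point, C1-C2 spans 2.00 Å to 2.02 Å over the card's middle eight tenths, is estimated at 2.01 Å and calculated at 2.00 Å.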